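`C[S:8][O:9][C:5](C)(C)[C:4]#[C:3]c1cccnc1`

A: Start with the atoms. C5 carries two methyl groups and O9, O9 is bound to S8, and S8 carries a methyl group. C3, at the other end of the triple bond from C4, carries the pyridine ring.

B: Draw the step for me.

A: As drawn, it runs `C[S:8][O:9][C:5](C)(C)[C:4]#[C:3]c1cccnc1>>C[S@:8](=[O:9])[C:3](c1cccnc1)=[C:4]=[C:5](C)C`.

B: Which bonds change?

A: C3-S8 forms and C5-O9 breaks. O9-S8 rises to a double bond, and C4-C5 rises to a double bond. C3-C4 is drawn triple on the left and double on the right. The step drawn here, read from left to right, is a [2,3]-sigmatropic rearrangement of a propargylic sulfenate to an allenyl sulfoxide.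

B: Where do the structures come from?

A: The saddle point and the minima on both sides were optimised at B3LYP-D3(BJ)/def2-SVP. At the saddle point the reacting atoms form a ring of five atoms. Each further level is a single point on those optimised structures.

B: How high is the barrier, what is the reaction energy, and by how much does the barrier differ from level to level?

A: The level is B3LYP-D3(BJ)/def2-SVP in the gas phase, the energies are given in electronic energy and a barrier is counted from the reactant at its lowest located minimum, unless something else is named. The calculation gives a barrier that comes to 18.6 kcal/mol in electronic energy above the reactant at its lowest located minimum at B3LYP-D3(BJ)/def2-SVP in the gas phase. For the step from end to end, it has a reaction energy that comes to 7.5 kcal/mol in electronic energy between the reactant and the product, each at its lowest located minimum at B3LYP-D3(BJ)/def2-SVP in the gas phase.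

B: Now change the basis set and the dispersion term: B3LYP/6-31G(d)?

A: This single point yields a barrier that comes to 20.4 kcal/mol in electronic energy above the reactant at its lowest located minimum at B3LYP/6-31G(d)//B3LYP-D3(BJ)/def2-SVP in the gas phase. The two ends are separated by a reaction energy that comes to 6.5 kcal/mol in electronic energy between the reactant and the product, each at its lowest located minimum at B3LYP/6-31G(d)//B3LYP-D3(BJ)/def2-SVP in the gas phase. With B3LYP-D3(BJ)/def2-SVP as the reference, B3LYP/6-31G(d)//B3LYP-D3(BJ)/def2-SVP gives a barrier, counted from the reactant at its lowest located minimum, that is 1.8 kcal/mol higher, in electronic energy in the gas phase.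

B: Next functional, PBE0-D3(BJ)/def2-SVP?

A: Here the step has a barrier that comes to 19.9 kcal/mol in electronic energy above the reactant at its lowest located minimum at PBE0-D3(BJ)/def2-SVP//B3LYP-D3(BJ)/def2-SVP in the gas phase. Its two ends show a reaction energy that comes to 5.9 kcal/mol in electronic energy between the reactant and the product, each at its lowest located minimum at PBE0-D3(BJ)/def2-SVP//B3LYP-D3(BJ)/def2-SVP in the gas phase. With B3LYP-D3(BJ)/def2-SVP as the reference, PBE0-D3(BJ)/def2-SVP//B3LYP-D3(BJ)/def2-SVP gives a barrier, counted from the reactant at its lowest located minimum, that is 1.3 kcal/mol higher, in electronic energy in the gas phase.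

B: Then one functional with two basis sets: ωB97X-D/def2-SVP and ωB97X-D/def2-TZVP?

A: The former has a barrier that comes to 25.8 kcal/mol in electronic energy above the reactant at its lowest located minimum at ωB97X-D/def2-SVP//B3LYP-D3(BJ)/def2-SVP in the gas phase. Its energies for the two ends give a reaction energy that comes to 9.6 kcal/mol in electronic energy between the reactant and the product, each at its lowest located minimum at ωB97X-D/def2-SVP//B3LYP-D3(BJ)/def2-SVP in the gas phase. With B3LYP-D3(BJ)/def2-SVP as the reference, ωB97X-D/def2-SVP//B3LYP-D3(BJ)/def2-SVP gives a barrier, counted from the reactant at its lowest located minimum, that is 7.2 kcal/mol higher, in electronic energy in the gas phase. The latter has a barrier that comes to 20.8 kcal/mol in electronic energy above the reactant at its lowest located minimum at ωB97X-D/def2-TZVP//B3LYP-D3(BJ)/def2-SVP in the gas phase. For its two ends there is a reaction energy that comes to -3.2 kcal/mol in electronic energy between the reactant and the product, each at its lowest located minimum at ωB97X-D/def2-TZVP//B3LYP-D3(BJ)/def2-SVP in the gas phase. With B3LYP-D3(BJ)/def2-SVP as the reference, ωB97X-D/def2-TZVP//B3LYP-D3(BJ)/def2-SVP gives a barrier, counted from the reactant at its lowest located minimum, that is 2.2 kcal/mol higher, in electronic energy in the gas phase.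

B: And the remaining level, M06-2X/def2-TZVP?

A: That single point returns a barrier that comes to 23.4 kcal/mol in electronic energy above the reactant at its lowest located minimum at M06-2X/def2-TZVP//B3LYP-D3(BJ)/def2-SVP in the gas phase. The ends of the step stand at a reaction energy that comes to 2.2 kcal/mol in electronic energy between the reactant and the product, each at its lowest located minimum at M06-2X/def2-TZVP//B3LYP-D3(BJ)/def2-SVP in the gas phase. With B3LYP-D3(BJ)/def2-SVP as the reference, M06-2X/def2-TZVP//B3LYP-D3(BJ)/def2-SVP gives a barrier, counted from the reactant at its lowest located minimum, that is 4.8 kcal/mol higher, in electronic energy in the gas phase. By experiment this kind of rearrangement runs downhill, even where a calculation makes it uphill: in solution, propargylic sulfenates as a rule turn wholly into the allenyl sulfoxides.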